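One bond to make and one to break in `CC[C:5](=O)[O:3]/[C:2](C)=[N:4]/C(F)(F)F>>CC[C:5](=O)[N:4](C(F)(F)F)[C:2](C)=[O:3]`: N4-C5 and O3-C5. The step drawn here, read from left to right, is a Mumm rearrangement.

The left side is a single open-chain molecule, an isoimide. O3 is the bridging oxygen, singly bonded to two carbons, C5 and C2. C5 is a carbonyl carbon that also bears an ethyl group: together they are a propanoyl group. C2 bears a methyl group and has a double bond to N4. N4 has two neighbours, C2 and the carbon of a trifluoromethyl group, and carries no hydrogen. The right side is again a single open-chain molecule, an imide and an isomer of the left side. N4 there has three carbon neighbours: C5, C2 and the trifluoromethyl carbon. The propanoyl group passes from O3 to N4, and N4-C5 is the new bond. O3 is left bonded to C2 alone: C2-O3 rises to a double bond, and C2-N4 drops to a single bond. C2, with its methyl group and O3, is now the carbon of an acetyl group.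

Electronic energies in the gas phase are used throughout; both levels are run on one set of geometries, from B3LYP-D3(BJ)/def2-SVP; each reaction energy is taken between the reactant and the product, each at its lowest located minimum. This step's reaction energy is -6.3 kcal/mol at B3LYP-D3(BJ)/def2-SVP and -3.3 kcal/mol at B3LYP-D3(BJ)/def2-TZVP; the shift is +3.0 kcal/mol. Within the class, over 155 counted steps, the shift has a median of +2.1 kcal/mol, eight of ten from +1.2 kcal/mol to +2.9 kcal/mol; among those counted, this step lies over that span. Given a further step of the class, the reaction energy at B3LYP-D3(BJ)/def2-TZVP is estimated as the one at B3LYP-D3(BJ)/def2-SVP plus 2.1 kcal/mol, allowing 0.9 kcal/mol, as far as that span reaches from the median; such a margin covers the move from one level to the other and says nothing of the error left at the second. On this step: -6.3 kcal/mol plus 2.1 kcal/mol gives -4.2 kcal/mol; at B3LYP-D3(BJ)/def2-TZVP the calculation gives -3.3 kcal/mol; the two values lie 0.9 kcal/mol apart, inside the margin; without the median shift the two values lie 3.0 kcal/mol apart; a step beyond the span's end nearer the median can still lie inside the margin, which is the span's longer side.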